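The question is how far along its path the saddle point of this step lies, and whether the step goes with its class.

At the reactant end of the path no bond has yet started to change, and the molecule is the bicyclic ether on the left of the reaction: `FC(F)(F)[C:8]1=[C:5](C(F)(F)F)[C@:7]2(c3ccccc3Cl)O[C@H:3]1[CH:2]=[CH:6]2>>FC(F)(F)[C:8]#[C:5]C(F)(F)F.Clc1ccccc1-[c:7]1o[cH:3][cH:2][cH:6]1`. The step drawn here, read from left to right, is a retro-Diels-Alder loss of an alkyne from a 7-oxanorbornadiene to a furan.

In the reactant, C7 and C3 are the two bridgehead carbons, and three bridges join them: the oxygen atom, the two-carbon link of C5 and C8, and the two-carbon link of C6 and C2. C8-C5 is a double bond, and so is C6-C2. C7 bears an ortho-chlorophenyl group, a benzene ring with a chlorine atom on the carbon adjacent to the point of attachment. C3 bears a hydrogen atom. C5 and C8 each bear a trifluoromethyl group, and C2 and C6 each bear a hydrogen atom. The bridging oxygen carries no substituent. The reactant is drawn with a defined configuration at C7 and C3, and the products carry no stereocentre. All three molecules are neutral.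

Two bonds break in this step: C7-C5 and C3-C8. These are the two single bonds that tie the link bearing the trifluoromethyl groups to the bridgeheads. No pair of atoms that lies apart in the reactant becomes bonded, so one molecule becomes two. C8-C5 ends as the triple bond of the alkyne, which carries a trifluoromethyl group at each end. In the other fragment, C7-C6 rises to a double bond, C2-C3 rises to a double bond, and C6-C2 drops to a single bond. The two carbon-oxygen bonds stay in place, so the oxygen atom, C7, C6, C2 and C3 make up the five-membered ring of the furan. The ortho-chlorophenyl group stays on C7, now a furan carbon adjacent to oxygen, and the hydrogen atoms stay on C6, C2 and C3. The benzene ring and the trifluoromethyl groups keep all their bonds as drawn.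

At B3LYP-D3(BJ)/def2-SVP in the gas phase: electronic energies, counted from the minimum at the reactant end of the path; a bond's progress is the share made of its change in Wiberg bond order between the path's two ends. 29.0 kcal/mol up to the saddle point, +11.5 kcal/mol from end to end of the path. The saddle point in numbers: C7-C5 2.32 Å (bond order 0.29) and C3-C8 2.04 Å (bond order 0.42). 62%: so far, on the mean, the two breaking bonds have come at the saddle point; over 90 steps of the class, computed alike, the median is 60%, and the middle eight tenths run from 59% to 62%: this step lies at the upper edge of that span, within a point of its end. Halved at the median of their reaction energies, +11.2 kcal/mol, these steps show a median of 60% at the saddle points of the less uphill half and of 61% in the other half: within a point of each other: in this class the two halves do not part; this step is of the more uphill half. Over 87 classes computed alike the classes' saddle points lie at a median of 27% in the most downhill third of the classes, by their median reaction energies (-107.9 kcal/mol to -31.5 kcal/mol), of 39% in the middle third and of 51% in the third at the uphill end (-9.5 kcal/mol to +39.7 kcal/mol); this step's class, at +11.2 kcal/mol, stands in the last third; for related steps textbooks know this direction, the more downhill the earlier the saddle point, as the Hammond postulate. Eight of ten or more of the steps of this step's class keep within 2 points of its median; allow for as much on a next step of the class.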